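Bonds to make and break in `O=[N+]([O-])c1cc[c:3]([S@@+:9]([CH2-:7])[CH2:8][CH3:1])cc1>>O=[N+]([O-])c1cc[c:3]([S:9][CH3:7])cc1.[CH2:8]=[CH2:1]`: H1-C7 forms, H1-C1 breaks, C8-S9 breaks. As drawn, from left to right, this step is an alpha',beta elimination of a free sulfonium ylide over five centres, the ylide carbon taking the beta hydrogen, giving an alkene and a sulfide.

Reading the reactant: S9 carries a formal positive charge and C7 a formal negative one. S9 also holds the ethyl group and the nitrophenyl ring, the ring through C3. H1 is on C1, the end carbon of the ethyl group. In the products, C7 is a methyl carbon on S9 in `CSc1ccc([N+](=O)[O-])cc1`, and C1-C8 rises to a double bond in `C=C`.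

One saddle point joins these two ends, so what are the open questions? How high is the barrier, and how far does its number move with the kind of energy, with the level and with the medium?

Energies are given in electronic energy at ωB97M-V/def2-TZVP//B3LYP-D3(BJ)/def2-SVP in the gas phase, unless something else is named, and a barrier is counted from the reactant at its lowest located minimum. The starting number for this step is a barrier in electronic energy above the reactant at its lowest located minimum at ωB97M-V/def2-TZVP//B3LYP-D3(BJ)/def2-SVP in the gas phase that comes to 20.6 kcal/mol.

Now the kinds of energy, one at a time. With zero-point energy in place, the calculation has a barrier in electronic energy with zero-point energy above the reactant at its lowest located minimum at ωB97M-V/def2-TZVP//B3LYP-D3(BJ)/def2-SVP in the gas phase that comes to 18.4 kcal/mol. Enthalpy brings a barrier in enthalpy above the reactant at its lowest located minimum at ωB97M-V/def2-TZVP//B3LYP-D3(BJ)/def2-SVP in the gas phase that comes to 18.0 kcal/mol. The harmonic free energy comes out as a barrier in free energy (harmonic, 1 atm) above the reactant at its lowest located minimum at ωB97M-V/def2-TZVP//B3LYP-D3(BJ)/def2-SVP in the gas phase that comes to 18.4 kcal/mol.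

The treatment of low modes after Grimme places each vibration's entropy between that of a harmonic oscillator and that of a free rotor, the softer the vibration the closer to the rotor, while zero-point energy and enthalpy stay harmonic. This treatment yields a barrier in free energy (low modes after Grimme, 1 atm) above the reactant at its lowest located minimum at ωB97M-V/def2-TZVP//B3LYP-D3(BJ)/def2-SVP in the gas phase that comes to 18.7 kcal/mol.

Then the standard state. The harmonic treatment now yields a barrier in free energy (harmonic, 1 M) above the reactant at its lowest located minimum at ωB97M-V/def2-TZVP//B3LYP-D3(BJ)/def2-SVP in the gas phase that comes to 18.4 kcal/mol. For the low modes the entry is a barrier in free energy (low modes after Grimme, 1 M) above the reactant at its lowest located minimum at ωB97M-V/def2-TZVP//B3LYP-D3(BJ)/def2-SVP in the gas phase that comes to 18.7 kcal/mol.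

Next, the same geometries at other levels: with the saddle point and the minima on both sides kept as optimised at B3LYP-D3(BJ)/def2-SVP, the barrier in electronic energy above the reactant at its lowest located minimum in the gas phase comes to 12.3 kcal/mol at B3LYP-D3(BJ)/def2-SVP, 16.9 kcal/mol at M06-2X/6-31G(d), 19.8 kcal/mol at M06-2X/def2-TZVP, 16.7 kcal/mol at ωB97X-D/def2-SVP and 20.6 kcal/mol at ωB97M-V/def2-TZVP.

Each of these can also be read as a shift from the level of the geometry. Set against B3LYP-D3(BJ)/def2-SVP, M06-2X/6-31G(d)//B3LYP-D3(BJ)/def2-SVP raises the barrier, counted from the reactant at its lowest located minimum, by 4.6 kcal/mol, both in electronic energy in the gas phase. Set against B3LYP-D3(BJ)/def2-SVP, M06-2X/def2-TZVP//B3LYP-D3(BJ)/def2-SVP raises the barrier, counted from the reactant at its lowest located minimum, by 7.5 kcal/mol, both in electronic energy in the gas phase. The remaining entry in this row: set against B3LYP-D3(BJ)/def2-SVP, ωB97X-D/def2-SVP//B3LYP-D3(BJ)/def2-SVP raises the barrier, counted from the reactant at its lowest located minimum, by 4.4 kcal/mol, both in electronic energy in the gas phase.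

Continuum solvent comes at the end, two models for each of two media. For the one pair, going from the gas phase to a conductor-like polarizable continuum model of acetonitrile at B3LYP-D3(BJ)/def2-SVP, in electronic energy, raises the barrier, counted from the reactant at its lowest located minimum, by 1.3 kcal/mol, and going from the gas phase to the SMD (solvation model based on density) continuum model of acetonitrile at B3LYP-D3(BJ)/def2-SVP, in electronic energy, raises the barrier, counted from the reactant at its lowest located minimum, by 1.4 kcal/mol. For the other pair, going from the gas phase to a conductor-like polarizable continuum model of toluene at B3LYP-D3(BJ)/def2-SVP, in electronic energy, moves the barrier, counted from the reactant at its lowest located minimum, by 0.7 kcal/mol, which counts as about the same, and going from the gas phase to the SMD (solvation model based on density) continuum model of toluene at B3LYP-D3(BJ)/def2-SVP, in electronic energy, moves the barrier, counted from the reactant at its lowest located minimum, by 0.5 kcal/mol, which counts as about the same.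

Where does the step lead? It ends with a -31.2 kcal/mol reaction energy in electronic energy between the minima at the two ends of the path at ωB97M-V/def2-TZVP//B3LYP-D3(BJ)/def2-SVP in the gas phase. It also has a -36.0 kcal/mol reaction energy in electronic energy between the minima at the two ends of the path at B3LYP-D3(BJ)/def2-SVP in the gas phase.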